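Across `C[N+:7]([C-:4](c1ccc(F)cc1)[CH:2]=[CH2:6])=[CH2:9]>>C[N:7]1[C:4](c2ccc(F)cc2)=[CH:2][CH2:6][CH2:9]1`, the bond to be made is C9-C6, and the bonds that change their order are N7-C9, C2-C6 and C4-C2; every atom keeps the neighbours it had. As drawn, from left to right, this step is a 1,5-electrocyclisation of a C-vinyl azomethine ylide. The reactant is an open chain of five atoms in the order C9, N7, C4, C2, C6. As drawn, it carries two formal charges on neighbouring atoms: N7 is positive, C4 is negative, and the molecule as a whole is neutral. N7 bears a methyl group outside the chain and is double-bonded to C9, a methylene end with two hydrogens. C4 bears a para-fluorophenyl group, the one ring in the reactant, and is singly bonded to N7 and to C2. The fluorine stands para to the bond from C4 to that ring. C2 bears one hydrogen and is double-bonded to C6, the second methylene end, also with two hydrogens. The two atoms that are to join, C9 and C6, thus carry hydrogen alone beyond the chain. C9-C6 forms between these two methylene ends. N7-C9 drops to a single bond, C2-C6 drops to a single bond, and C4-C2 rises to a double bond. New in the product is a five-membered ring of N7, C4, C2, C6 and C9, with its one double bond at C4-C2. The formal charges are gone: N7 is a ring nitrogen with three single bonds, C4 bears the para-fluorophenyl group on the double bond, and C6 and C9 are ring methylene groups. Counted from the reactant at its lowest located minimum: electronic energies, gas phase, geometries from B3LYP-D3(BJ)/def2-SVP throughout. -2.0 kcal/mol: by so much this step's barrier moves from M06-2X/def2-TZVP, 11.0 kcal/mol, to ωB97M-V/def2-TZVP, 9.0 kcal/mol. In its class, 93 steps computed alike, the same change comes to -1.6 kcal/mol in the median and to between -2.4 kcal/mol and -1.4 kcal/mol in eight of ten: this step lies inside that span. What to allow for on a next step of this class computed alike: 0.8 kcal/mol around the barrier at M06-2X/def2-TZVP with the class's median added, as in eight of ten or more of these steps. For this step the sum is 9.4 kcal/mol and the barrier at ωB97M-V/def2-TZVP 9.0 kcal/mol: 0.4 kcal/mol apart, within the allowance; with nothing added the two barriers lie 2.0 kcal/mol apart; this step is itself among the 93 steps counted.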